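Which of the bonds that change in this step has come furthest at the transition state, and how high does that transition state lie? The step is drawn as `[CH2:1]=[O+:5][O-:6].Fc1cccc(CCCC[OH:2])c1>>Fc1cccc(CCCC[O:2][CH2:1][O:5][OH:6])c1`. The step drawn here, read from left to right, is an addition of the O-H bond of a single water or alcohol molecule across a carbonyl oxide, computed in the gas phase. Partner A is `[CH2:1]=[O+:5][O-:6]`, which bears C1, O5 and O6, and partner B is `[OH:2]CCCCc1cccc(F)c1`, which bears O2 and H2.

Take the structures in turn. In partner A, C1 carries two hydrogens and is double-bonded to O5, which bears the formal positive charge, and O5 is joined to O6, which bears the formal negative charge. In partner B, O2 is the oxygen of a hydroxyl group at the end of a four-carbon chain, and O2 is bonded to H2 and to a methylene group. That chain ends on a benzene ring, which carries a fluorine atom meta to the chain. In the product, C1 holds both O2 and O5, and O6 holds the former H2. Two bonds form, C1-O2 and O6-H2, and one breaks, O2-H2, while C1-O5 drops to a single bond. Three questions are open. How long are these bonds at the transition state? How far has each one come? Which partner gives electrons?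

The optimised transition state has C1-O2 at 2.05 Å and O6-H2 at 1.64 Å and O2-H2 at 1.02 Å at the transition state, with a single imaginary frequency of 238i cm-1. For scale, the path starts with O2-H2 measuring 0.98 Å at the reactant end of the path and finishes with C1-O2 measuring 1.39 Å at the product end of the path and O6-H2 measuring 0.97 Å.

To say how far each bond has come, by bond order is meant the Wiberg bond order in the IAO basis, by charge the IAO charge, at B3LYP-D3(BJ)/def2-SVP. The bond order of C1-O2 at the transition state, 0.31, is larger than that of O6-H2, 0.18. In terms of progress, C1-O2 stands at 28% of its change in bond order at the transition state, while O6-H2 stands at 11% of its change in bond order and O2-H2 stands at 11% of its change in bond order. At the transition state, C1-O2 is further along than O2-H2, and at the transition state, O2-H2 and O6-H2 are about equally far along. Along the path O6-H2 and O2-H2 change together. On average the three forming and breaking bonds stand at 16% of their change in bond order at the transition state, and the transition state is early. The path has a single stage.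

Now the electrons. Partner B has given up 0.09 e of charge at the transition state, and partner A has taken up 0.09 e of charge at the transition state. In the frontier orbitals, the gap from the HOMO of partner A to the LUMO of partner B at B3LYP-D3(BJ)/def2-SVP, 6.1 eV, is larger than the gap from the HOMO of partner B to the LUMO of partner A at B3LYP-D3(BJ)/def2-SVP, 4.3 eV.

How high does the saddle point lie? What follows is electronic energy at ωB97X-D/def2-TZVP on geometries from B3LYP-D3(BJ)/def2-SVP in the gas phase, with each barrier counted from the separated molecules, wherever nothing else is named. The climb out of the complex comes to a barrier of 3.9 kcal/mol above the complex of the two partners, in electronic energy at ωB97X-D/def2-TZVP//B3LYP-D3(BJ)/def2-SVP in the gas phase. The same saddle point also carries a barrier of -7.8 kcal/mol above the separated molecules, in electronic energy at ωB97X-D/def2-TZVP//B3LYP-D3(BJ)/def2-SVP in the gas phase. Counted from the separated molecules this barrier is negative: the two first bind to a complex 11.7 kcal/mol below them, and the saddle point still lies below where they started.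

Where does the step end? It closes with a -54.0 kcal/mol reaction energy between the separate, relaxed molecules of the two sides, in electronic energy at ωB97X-D/def2-TZVP//B3LYP-D3(BJ)/def2-SVP in the gas phase.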